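Two computed paths lead from `C=[N+]([O-])CC` and `N#C/C=C/C#N` to a cyclic adduct: how high is the barrier on each, and what can be said about their two transition states?

The answer begins with the drawing. In the nitrone, labelled `CC[N+:1](=[CH2:2])[O-:7]`, C2 is a bare methylene end that carries two hydrogens and no other group. It is double-bonded to N1, which bears the ethyl group and O7. The ethyl group therefore stands one atom away from both reactive ends of the nitrone, C2 and O7. In the alkene, labelled `N#C/[CH:9]=[CH:4]/C#N`, C9 and C4 are joined by a double bond. Each of these two carbons bears one hydrogen and one cyano group, and the two cyano groups stand trans across the double bond. Each cyano group thus sits directly on an atom that will react.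

The whole change is written `CC[N+:1](=[CH2:2])[O-:7].N#C/[CH:9]=[CH:4]/C#N>>CC[N:1]1[CH2:2][C@H:9](C#N)[C@@H:4](C#N)[O:7]1`. Two bonds form, C2-C9 and O7-C4, and a ring of five atoms closes, made up of N1, C2, C9, C4 and O7. C2-N1 drops to a single bond, and C9-C4 drops to a single bond. In the ring, the cyano group on C4 stands next to O7, and the cyano group on C9 stands next to the methylene carbon C2.

How, then, do the two paths differ? Both make these same bonds from the same two molecules. They are one and the same reaction, though path 1 is drawn as ending in `CC[N:1]1[CH2:2][C@H:9](C#N)[C@@H:4](C#N)[O:7]1`, and path 2 as ending in `CC[N:1]1[CH2:2][C@@H:9](C#N)[C@H:4](C#N)[O:7]1`. The atoms are joined in the same order in both, and the configuration is drawn opposite at C9 and at C4, so the two drawings are mirror images. The reaction gives both enantiomers, and any gap between the numbers of the two paths comes only from the shapes of the structures computed, not from the hand drawn.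

What could be expected from the structures before any energy is known? The forecaster reasoned that neither molecule carries a stereocentre or any feature that tells its faces apart. The forecaster judged that the paths would differ only in the face of the alkene that the nitrone approaches. It reasoned that the two transition states would then be exact mirror images. The forecaster reasoned that mirror-image structures would have identical electronic energies at any level of theory. The forecaster expected that the two barriers would coincide and that the gap between them would vanish.

Here the level is ωB97M-V/def2-TZVP//B3LYP-D3(BJ)/def2-SVP in the gas phase, energies are told in electronic energy and a barrier is measured from the separated molecules, save where something else is named. As for the height of the two barriers, the blind forecast that the two barriers would come out about the same does not hold for the structures computed: the barrier in electronic energy above the separated molecules at ωB97M-V/def2-TZVP//B3LYP-D3(BJ)/def2-SVP in the gas phase on path 1, 4.6 kcal/mol, is lower than that on path 2, 6.1 kcal/mol. Mirror images do have identical energies, so the gap shows only that the two transition states computed are not exact mirror images. The blind forecast of 0.0 kcal/mol for the gap between the two barriers in electronic energy above the separated molecules at ωB97M-V/def2-TZVP//B3LYP-D3(BJ)/def2-SVP in the gas phase came out 1.5 kcal/mol too small.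

Set side by side, the barrier in electronic energy above the separated molecules at ωB97M-V/def2-TZVP//B3LYP-D3(BJ)/def2-SVP in the gas phase of path 2 lies 1.5 kcal/mol above that of path 1, a gap that ranks only the two shapes computed and favours neither enantiomer.

What do the two transition states look like? The terms for that comparison come first: the bond orders are of Wiberg's kind, in the IAO basis and the charges are IAO charges, at B3LYP-D3(BJ)/def2-SVP. On the position of each saddle point along its path, the transition state is central in both paths. Turning to the atoms at the ends of the new bonds, the two paths are about the same in the mean share of their change in bond order that the two forming bonds have made, the charge on C2, the charge on O7, the charge on C9, the charge on C4 and the synchronicity, all at the transition state.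

Next come the two ends of the reaction. From the separated molecules to the ring, the reaction energy in electronic energy between the separate, relaxed molecules of the two sides at ωB97M-V/def2-TZVP//B3LYP-D3(BJ)/def2-SVP in the gas phase on path 1, -31.6 kcal/mol, and that on path 2, -31.6 kcal/mol, are about the same.

The barriers can also be taken from the geometry calculation itself, where the barrier in electronic energy above the separated molecules at B3LYP-D3(BJ)/def2-SVP in the gas phase on path 1, 0.6 kcal/mol, is lower than that on path 2, 1.9 kcal/mol.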